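The forecaster could see the drawn structures and the bonds that change, and it could see no calculated number. The step as drawn is `c1(ccccc1)[C@@H]1[N:7](CCC[CH2:3][Br:8])[C@H](C(NC1=O)=O)[C@H](CC)C>>c1cc(ccc1)[C@H]1C(=O)NC([C@@H]([N+:7]21CCC[CH2:3]2)[C@@H](C)CC)=O.[Br-:8]`. As drawn, the step is a displacement of bromide by an amine of the same chain, which closes a ring. The reactant has a six-membered ring with two carbonyl groups, a phenyl group and a sec-butyl group. N7 is a ring atom and bears a chain of four carbons. C3, the terminal carbon of that chain, carries Br8. N7-C3 forms and C3-Br8 breaks. In the product N7 carries a positive formal charge and Br8 is a bromide anion.

The forecaster reasoned that a neutral molecule giving a cation and an anion would pay for the separated charge almost entirely through attraction within the ion pair. It expected such a step to be costly. The forecaster judged N7 to be a poor nucleophile, because the neighbouring carbons with their carbonyl groups should lower its basicity. The sec-butyl and phenyl groups next to N7 were thought to add to the cost as N7 becomes quaternary. The tether should also bend the alignment of nitrogen, carbon and bromine somewhat away from linear. Bromide as a good leaving group should offset part of this cost. The phenyl group and the ring dipoles should help to stabilise the charge, and the imide hydrogen should give some distant help to the departing anion. The forecaster concluded with a single value for the barrier. It pictured a late transition state resembling an ion pair. It expected C3-Br8 to be stretched well beyond its normal length, and it expected N7-C3 to be fairly short.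

Behind the coordinates and energies stands a neural network potential named OrbMol v2. Counting starts at the reactant-side minimum, with gas-phase electronic energy, where nothing else is named. This step has a barrier that comes to 30.4 kcal/mol. The blind guess of 30.0 kcal/mol for the barrier ended up 0.4 kcal/mol too low. The energy balance of the step is a reaction energy that comes to 7.2 kcal/mol from start to end of the path, with the products still together as an ion pair. The barrier comes from one starting conformer.

Now the geometry and the bonding of the two changing bonds. The Wiberg bond orders were computed with GFN2-xTB. The calculation returns an N7-C3 bond order of 0.36 at the saddle beside a C3-Br8 bond order of 0.50. For the breaking bond, the reactant shows C3-Br8 of length 1.95 Å at the path's reactant end. Next comes C3-Br8 measuring 2.57 Å at the transition state. The guess of 2.60 Å for C3-Br8 proved 0.03 Å too long. The new bond appears with N7-C3 at 1.53 Å at the product end, against N7-C3 measuring 1.97 Å at the transition state. The forecast of 2.05 Å for N7-C3 was 0.08 Å too long. The potential aims to copy ωB97M-V/def2-TZVPD. The reaction energy is uphill only because nothing solvates the ions in the gas phase: in a polar solvent such a ring closure runs downhill, to the ammonium salt.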